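What can be read from the drawings alone? The diene `[CH2:7]=[CH:2][CH:4]=[CH2:6]` carries nothing but hydrogen on its four carbons, C7, C2, C4 and C6. Its partner `[CH2:5]=[C:9](Br)C(=O)OC` has a methylene end, C5, and a carbon C9 that bears both a bromine and a methyl ester group. The whole change is `[CH2:7]=[CH:2][CH:4]=[CH2:6].COC(=O)[C:9](Br)=[CH2:5]>>COC(=O)[C@:9]1(Br)[CH2:6][CH:4]=[CH:2][CH2:7][CH2:5]1`. C7-C5 forms and C6-C9 forms. C2-C4 rises to a double bond, and C2-C7, C4-C6 and C5-C9 drop to single bonds. The product `COC(=O)[C@:9]1(Br)[CH2:6][CH:4]=[CH:2][CH2:7][CH2:5]1` is a ring of six carbons in which C9 holds four substituents other than hydrogen. At the saddle point the reacting atoms form a ring of six atoms, in the exo arrangement, with the ester carbonyl group s-cis to the reacting C5-C9 double bond.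

How high should the climb be? The forecaster reasoned that the ester group pulls electron density out of the double bond of the bromoacrylate and that the bromine adds a pull of its own. It reasoned that the two groups on C9 also make that carbon harder to reach, so that part of the help would be cancelled. For the reaction energy the forecaster argued that two pi bonds are traded for two sigma bonds, so a large release was expected. It thought that the fully substituted C9 of the product would take a little of that release back.

Before any number can be weighed, one has to know what kind of number it is: energies are given in electronic energy at ωB97M-V/def2-TZVP//B3LYP-D3(BJ)/def2-SVP in the gas phase, unless something else is named, and a barrier is counted from the separated molecules. With that settled, the saddle point stands at a barrier in electronic energy above the separated molecules at ωB97M-V/def2-TZVP//B3LYP-D3(BJ)/def2-SVP in the gas phase that comes to 17.5 kcal/mol. On the height of the climb, the blind forecast of 17.0 kcal/mol for the barrier in electronic energy above the separated molecules at ωB97M-V/def2-TZVP//B3LYP-D3(BJ)/def2-SVP in the gas phase was 0.5 kcal/mol too low, which counts as a hit. What of the other side of the hill? The ring closure comes with a -50.3 kcal/mol reaction energy in electronic energy between the separate, relaxed molecules of the two sides at ωB97M-V/def2-TZVP//B3LYP-D3(BJ)/def2-SVP in the gas phase. The blind forecast of -36.0 kcal/mol for the reaction energy in electronic energy between the separate, relaxed molecules of the two sides at ωB97M-V/def2-TZVP//B3LYP-D3(BJ)/def2-SVP in the gas phase was 14.3 kcal/mol too high.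

Is that barrier the only one this saddle point can be given? With the geometries kept as they are, the barrier in electronic energy above the separated molecules in the gas phase, always with the saddle point and the minima on both sides as optimised at B3LYP-D3(BJ)/def2-SVP, comes to 10.9 kcal/mol at B3LYP-D3(BJ)/def2-SVP, 13.2 kcal/mol at M06-2X/6-31G(d), 15.3 kcal/mol at ωB97X-D/def2-SVP, 18.5 kcal/mol at ωB97X-D/def2-TZVP and 17.5 kcal/mol at ωB97M-V/def2-TZVP. Against the geometry's own level, going from B3LYP-D3(BJ)/def2-SVP to M06-2X/6-31G(d)//B3LYP-D3(BJ)/def2-SVP, in electronic energy in the gas phase, raises the barrier, counted from the separated molecules, by 2.3 kcal/mol. Next, going from B3LYP-D3(BJ)/def2-SVP to ωB97X-D/def2-SVP//B3LYP-D3(BJ)/def2-SVP, in electronic energy in the gas phase, raises the barrier, counted from the separated molecules, by 4.4 kcal/mol. With the triple-zeta basis, going from B3LYP-D3(BJ)/def2-SVP to ωB97X-D/def2-TZVP//B3LYP-D3(BJ)/def2-SVP, in electronic energy in the gas phase, raises the barrier, counted from the separated molecules, by 7.7 kcal/mol.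

What does a surrounding medium do? For the toluene continuum, going from the gas phase to a conductor-like polarizable continuum model of toluene at B3LYP-D3(BJ)/def2-SVP, in electronic energy, moves the barrier, counted from the separated molecules, by 0.1 kcal/mol, which counts as about the same, and going from the gas phase to the SMD (solvation model based on density) continuum model of toluene at B3LYP-D3(BJ)/def2-SVP, in electronic energy, moves the barrier, counted from the separated molecules, by 0.3 kcal/mol, which counts as about the same. For acetonitrile, going from the gas phase to a conductor-like polarizable continuum model of acetonitrile at B3LYP-D3(BJ)/def2-SVP, in electronic energy, moves the barrier, counted from the separated molecules, by 0.1 kcal/mol, which counts as about the same, and going from the gas phase to the SMD (solvation model based on density) continuum model of acetonitrile at B3LYP-D3(BJ)/def2-SVP, in electronic energy, moves the barrier, counted from the separated molecules, by 0.6 kcal/mol, which counts as about the same.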